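Let us start with what is on the board. In the ketene `C[C:6](=[C:2]=O)C(C)C`, C6 carries a methyl group and an isopropyl group and is double-bonded to C2, and C2 is double-bonded in turn to its own oxygen. In the aldehyde `COC[CH:7]=[O:4]`, C7 carries one hydrogen and a methoxymethyl group and is double-bonded to O4. The product we are heading for is `COC[C@H]1OC(=O)[C@]1(C)C(C)C`, and as drawn it holds a four-membered ring.

Now we match atoms across the arrow. Two bonds form, C6-C7 and C2-O4. C6-C2 drops to a single bond, and C7-O4 drops to a single bond. The ring runs through C7, C6, C2 and O4. C2 keeps its double bond to its own oxygen, which stays a carbonyl oxygen in the product. C6 ends up with four carbon neighbours: the methyl group, the isopropyl group, C2 and C7. C7 ends up holding its hydrogen, its methoxymethyl group, C6 and O4.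

That leaves us three things to ask. How high is the barrier? Where along the path does the transition state lie? And do the two new bonds change together or one after the other?

We need one convention on the board for the energies: the level is B3LYP-D3(BJ)/def2-SVP in the gas phase and the energies are given in electronic energy, unless something else is named; a barrier is counted from the complex of the two partners. We need another for the bonds: the bond orders are of Wiberg's kind, in the IAO basis and the charges are IAO charges.

Now we walk the path from the reactant end, with our eyes on the two contacts between the partners and on the energy. 24% into the stretch of the path in which the bonds change, the electronic energy at B3LYP-D3(BJ)/def2-SVP in the gas phase stands at 24.9 kcal/mol above the complex of the two partners; C6-C7 is 2.42 Å long (bond order 0.19), C2-O4 is 1.95 Å long (0.27).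

Next we look for the top of the climb. On its position, the transition state lies at 31% of the stretch of the path in which the bonds change. Judged by how far the bond changes have come, the transition state is early. For its height, the calculation gives a barrier of 26.2 kcal/mol in electronic energy above the complex of the two partners at B3LYP-D3(BJ)/def2-SVP in the gas phase. Right beside it we write a barrier of 29.0 kcal/mol in electronic energy above the complex of the two partners at ωB97M-V/def2-TZVP//B3LYP-D3(BJ)/def2-SVP in the gas phase.

Now we take up the two new bonds one at a time, using the midpoint of each bond's change as our marker. C2-O4 reaches half of its change at 36% of the stretch of the path in which the bonds change, and C6-C7 reaches half of its change at 42% of that stretch. For the path as a whole, along the path the bonds change in one stage.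

The last place to look at is the product end of the stretch, where the four ring atoms are joined up, and we read the same two contacts and the energy once more. 98% into the stretch of the path in which the bonds change, the electronic energy at B3LYP-D3(BJ)/def2-SVP in the gas phase stands at 11.0 kcal/mol below the complex of the two partners; C6-C7 is 1.62 Å long (bond order 0.92), C2-O4 is 1.38 Å long (0.99).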